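I start where the forecaster started. It saw the drawn structures and the bonds that change. It saw no number from the calculation. So I look at the same drawing first: `[H]/N=[C:9](\[C:7](=C)C)[CH2:5][CH:8]=O>>N=[C:9]=[CH2:5].C=[C:7](C)[CH:8]=O`.

One molecule stands on the left and two on the right. I read the left side atom by atom. C9 is the imine carbon, and it is joined to C5 and to C7. C7 is an alkene carbon that bears a methyl group. C5 is a methylene carbon, and it carries C8, the formyl carbon. Now the right side. C9 has kept C5 and the nitrogen and has lost C7. C7 now bears C8. So C7-C8 forms, C5-C8 breaks and C9-C7 breaks. C5-C9 rises to a double bond.

Now I follow the forecaster's reasoning. The forecaster pictured C8 migrating from C5 to C7 during the loss of C9-C7. It reasoned that C5, C8, C7 and C9 would form a four-membered array in one concerted shift. The forecaster thought such a shift would be costly, because C8 would have to bridge two centres at once in a small ring. It expected poor orbital overlap there. It reasoned that the conjugated carbonyl in the product would pay back part of that cost. A strong donor at C5 or C9 might have eased the climb, but the forecaster found none. From all this the forecaster inferred a figure for the barrier.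

The geometry came next. The forecaster pictured C8 roughly midway between C5 and C7. It expected both partial bonds to be long and alike in length, with C5-C8 slightly the shorter. The forecaster judged the rearrangement balanced between reactant and product. It concluded that the transition state would be central.

I commit to that as the starting position and turn to the calculation. I need a convention for energies. Barriers are counted from the minimum at the reactant end of the path; unless something else is named they are given in electronic energy, in the gas phase, at ωB97M-V/def2-TZVP//B3LYP-D3(BJ)/def2-SVP. I take the two ends of the path to begin with. The step carries a reaction energy in electronic energy between the minima at the two ends of the path at ωB97M-V/def2-TZVP//B3LYP-D3(BJ)/def2-SVP in the gas phase that comes to 25.9 kcal/mol. How high is the top? The calculation gives an 84.8 kcal/mol barrier in electronic energy above the minimum at the reactant end of the path at ωB97M-V/def2-TZVP//B3LYP-D3(BJ)/def2-SVP in the gas phase. The blind forecast of 48.0 kcal/mol for the barrier in electronic energy above the minimum at the reactant end of the path at ωB97M-V/def2-TZVP//B3LYP-D3(BJ)/def2-SVP in the gas phase was 36.8 kcal/mol too low.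

Next I check the saddle point itself. The optimised structure has a single imaginary frequency of 674i cm-1.

I go to the new bond. The saddle point holds a C7-C8 distance of 1.75 Å at the transition state. The forecast of 2.20 Å for C7-C8 was 0.45 Å too long. The finished bond has a C7-C8 distance of 1.50 Å at the product end of the path.

Now the bond to the migrating carbon on its old side. The path starts with a C5-C8 distance of 1.51 Å at the reactant end of the path, and the saddle point has a C5-C8 distance of 1.63 Å at the transition state. The forecast of 2.05 Å for C5-C8 was 0.42 Å too long.

That leaves C9-C7. The path opens with a C9-C7 distance of 1.50 Å at the reactant end of the path, and the saddle point has a C9-C7 distance of 2.12 Å at the transition state.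

I need bond orders and charges now. By bond order is meant the Wiberg bond order in the IAO basis, by charge the IAO charge, at B3LYP-D3(BJ)/def2-SVP. I look at the two carbons of that last bond. The path starts with C9 with a charge of 0.18 e at the reactant end of the path, and the saddle point has C9 with a charge of 0.33 e at the transition state. Its partner starts as C7 with a charge of 0.00 e at the reactant end of the path and then appears as C7 with a charge of -0.08 e at the transition state.

Then the bonds themselves. The saddle point has a bond order of 0.66 for C7-C8, a bond order of 0.80 for C5-C8 and a bond order of 0.29 for C9-C7. The link between C5 and C9 stands at a bond order of 1.12 for C5-C9.

How far has each bond come? C7-C8 has made 65% of its change in bond order, and C9-C7 has made 71% of its change in bond order. For the old bond to C8, C5-C8 has made 20% of its change in bond order. The three forming and breaking bonds have made 52% of their change in bond order on average. The blind forecast that the transition state would be central holds: the transition state is central.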